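`C/[C:6]([CH3:9])=[CH:1]/[CH:5]=[N:8]/c1cccc(C(F)(F)F)c1`

Start with what you can read off the drawing. What sits at the two atoms that trade a hydrogen? C9 is a methyl carbon on C6, and C6 carries a second methyl group. N8 carries a phenyl ring with a trifluoromethyl group meta to the ring's bond to nitrogen, and its other neighbour is C5. Here is the step as drawn: `C/[C:6]([CH3:9])=[CH:1]/[CH:5]=[N:8]/c1cccc(C(F)(F)F)c1>>C[C:6](=[CH2:9])/[CH:1]=[CH:5]\[NH:8]c1cccc(C(F)(F)F)c1`. As drawn, from left to right, this step is a [1,5] sigmatropic shift of hydrogen from a methyl group, cis to the imine carbon and facing the lone pair of nitrogen, to the nitrogen of a 1-azadiene, giving a dienamine.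

What is the molecule on the left? It is an imine: C5 is doubly bonded to N8 and carries one hydrogen, and a single bond joins C5 to C1, which bears one hydrogen and is doubly bonded to C6. You can trace the chain C9, C6, C1, C5, N8, with H9 sitting on C9 at one end. What stands on the right? It is an amine: N8 has the aryl ring, C5 and the former H9 as its three partners. Count the hydrogens on C9: three on the left, two on the right, where C9 is a methylene end on C6.

Which bonds are new and which are gone? H9 passes from C9 to N8: H9-N8 forms and H9-C9 breaks. And along the chain? C9-C6 rises to a double bond, and C1-C5 rises to a double bond. C6-C1 drops to a single bond, and C5-N8 drops to a single bond.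

Only the level of the energy changes: the geometries are those of B3LYP-D3(BJ)/def2-SVP; by reaction energy is meant the difference between the reactant and the product, each at its lowest located minimum; electronic energies in the gas phase are used throughout. From M06-2X/def2-TZVP to ωB97M-V/def2-TZVP this step's reaction energy goes from 1.3 kcal/mol to 2.6 kcal/mol: the reaction energy shifts by +1.3 kcal/mol. In this class, with 71 steps counted, the same change of level shifts the reaction energy by +1.1 kcal/mol in the median, by +0.7 kcal/mol to +1.4 kcal/mol in eight of ten; this step, one of those counted, lies inside that span. On a further step of the class, the class's rule gives its reaction energy at ωB97M-V/def2-TZVP as the one at M06-2X/def2-TZVP plus 1.1 kcal/mol, with a margin of 0.4 kcal/mol, as far as that span reaches from the median; the margin is on the shift between the two levels alone, not on how accurate either level is. On this step: 1.3 kcal/mol plus 1.1 kcal/mol gives 2.4 kcal/mol, against 2.6 kcal/mol at ωB97M-V/def2-TZVP, 0.2 kcal/mol away, inside the margin.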